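`CC(C)[C:1]#[N+:2][O-:3].CC(C)[C:5]#[CH:8]>>CC(C)[c:1]1[n:2][o:3][c:5](C(C)C)[cH:8]1`

`CC(C)[C:1]#[N+:2][O-:3].CO[C:5]#[CH:8]>>CO[c:5]1[o:3][n:2][c:1](C(C)C)[cH:8]1`

As drawn, from left to right, either reaction is a 1,3-dipolar cycloaddition of a nitrile oxide to an alkyne.

The one change between the two structures sits on the alkyne: the isopropyl member carries an isopropyl group on C5, and the methoxy member carries a methoxy group there, joined to C5 through its oxygen. Everything else in the two drawings is shared. The other partner in both is the nitrile oxide, a chain of C1, N2 and O3 with a formal plus charge on N2, a formal minus charge on O3, and its own isopropyl group on C1. The alkyne is terminal: C8 carries a hydrogen and is triple-bonded to C5. Two bonds form in each reaction: C1-C8 joins the carbon of the nitrile oxide to the terminal alkyne carbon, and O3-C5 joins its oxygen to the substituted alkyne carbon. No bond breaks outright as drawn. C1-N2 and C8-C5, drawn as triple bonds in the reactants, become ring bonds in the product. The changed group stands directly on a reacting atom, C5, which gains the new bond to O3. Each product is an isoxazole, a ring of five atoms: O3, N2, C1, C8 and C5. C1 and C8 keep their isopropyl group and hydrogen, and the varied group stays on C5, now next to the ring oxygen.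

At 1.0 kcal/mol or less a gap counts as too close to call; all barriers here are electronic energies from one level, B3LYP-D3(BJ)/def2-SVP; one set of geometries, from the gas phase, serves both media; the two barriers have the same kind of zero: the separated molecules.

In the gas phase one finds a barrier of 9.0 kcal/mol for the isopropyl member and of 7.8 kcal/mol for the methoxy member: the two lie 1.2 kcal/mol apart, and the methoxy member has the lower barrier.

For the isopropyl member the barrier in a conductor-like polarizable continuum model of acetonitrile is 11.1 kcal/mol, for the methoxy member it is 10.3 kcal/mol; with 0.8 kcal/mol between the two, the barriers are too close to call.

Going from the gas phase to the conductor-like model of acetonitrile, the barrier of the isopropyl member moves by +2.1 kcal/mol, that of the methoxy member by +2.5 kcal/mol; the gap, the methoxy member's barrier less the isopropyl member's, goes from -1.2 kcal/mol to -0.8 kcal/mol: a move of 0.4 kcal/mol.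

With 244 pairs of 171 reactions of this class counted, the sizes of the moves have these medians: 2.0 kcal/mol for a barrier, 0.4 kcal/mol for a gap; for eight of ten gaps the move is 0.9 kcal/mol or less; where the gap is called in the gas phase, in 130 pairs, the order holds in the conductor-like model of acetonitrile in 107, turns in none and is too close to call in 23; this pair is one of those counted.

As for a further pair of this class, the gap in the gas phase carries over to the conductor-like model of acetonitrile as it is, within 0.9 kcal/mol in eight cases of ten; against a gap's 0.4 kcal/mol, a barrier's own median move is 2.0 kcal/mol: twice as much or more; the 0.9 kcal/mol comes from the spread of the gaps' moves and says nothing of the error of the continuum model.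

For this pair the gap's move is 0.4 kcal/mol: within the 0.9 kcal/mol that covers eight cases of ten; the order of the two is called in the gas phase and too close to call in the conductor-like model of acetonitrile.

How often such an estimate holds was counted on some computed cases of the class; for further cases it may hold less often.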